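Which bonds have to be made and which have to be broken in `C[C:8](=[O:10])[C:1](c1ccccn1)=[C:5]=[O:9].[CH2:4]=[O:6]>>C[C:8]1=[C:1](c2ccccn2)[C:5](=[O:9])[O:6][CH2:4][O:10]1`?

The step drawn here, read from left to right, is a [4+2] cycloaddition of an alpha-oxoketene with a carbonyl compound to a 1,3-dioxin-4-one.

Two new bonds have to be made, O10-C4 and C5-O6, and each joins one molecule to the other. No bond has to be broken: every pair of atoms bonded in the two reactants is still bonded in the product, and what changes for those pairs is the drawn order of some of their bonds. C8-C1, a single bond in the ketene, rises to a double bond. O10-C8 and C1-C5 each drop to a single bond. In formaldehyde, C4-O6 drops to a single bond as well.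

Now take the two molecules one at a time. The ketene carries an acetyl group and a pyridine ring on the same carbon, C1. C1 is doubly bonded to C5, and C5 is doubly bonded to O9. The pyridine ring is joined to C1 through the ring carbon next to its nitrogen. The acetyl group brings C8, which bears a methyl group, and O10, the carbonyl oxygen on C8. Read along the atoms O10, C8, C1 and C5: these four make a chain with a double bond at each end and a single bond in the middle. Formaldehyde supplies the other two atoms: C4, which bears two hydrogens, and O6. C4 bonds to O10 at one end of the chain, and O6 bonds to C5 at the other.

The product has one new ring of six atoms: O10, C8, C1, C5, O6 and C4. C4 is now a methylene group between two ring oxygens, C8 and C1 carry the ring's carbon-carbon double bond with the methyl group on C8 and the pyridine ring on C1, and C5 is a ring carbonyl carbon bearing O9.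

B3LYP-D3(BJ)/def2-SVP for energies, geometries and harmonic frequencies alike, ideal gases at 298.15 K and 1 atm each; in this class two molecules meet at the saddle point, and barriers count from the separated molecules. Added here are the changes in zero-point energy and thermal enthalpy and the entropy term, which is minus the temperature times the change in entropy. A correction of +13.4 kcal/mol leads from 4.7 kcal/mol in electronic energy to 18.1 kcal/mol in free energy. By itself the entropy term is +12.3 kcal/mol: two molecules that moved freely are one unit at the saddle point, and that motion is now vibration. Four in five of 66 counted reactions of the class show a correction from +14.0 kcal/mol to +16.2 kcal/mol, median +15.2 kcal/mol; here it lies under that range. Among these reactions a correction of +15.2 kcal/mol brought the electronic barrier to the one in free energy, within a margin of 1.2 kcal/mol, in at least four cases in five. 4.7 kcal/mol plus 15.2 kcal/mol makes 19.9 kcal/mol; computed: 18.1 kcal/mol; the gap, 1.8 kcal/mol, lies outside the margin.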